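`CC[C:3]#[N+:5][CH2-:7].Cl[C:2]#[CH:4]>>CC[C:3]1=[N:5][CH2:7][C:2](Cl)=[CH:4]1`

`CC[C:3]#[N+:5][CH2-:7].c1cncc([C:2]#[CH:4])c1>>CC[C:3]1=[N:5][CH2:7][C:2](c2cccnc2)=[CH:4]1`

The two reactions shown share their class: either one, taken from left to right as drawn, is a 1,3-dipolar cycloaddition of a nitrile ylide to an alkyne.

Same in both: the left-hand partner `[CH2-:7][N+:5]#[C:3]CC`, with an ethyl group on C3, C3 triple-bonded to N5, and N5 bonded to the methylene carbon C7; N5 carries a formal plus charge and C7 a formal minus charge. The other molecule on the left is a terminal alkyne, with C2 triple-bonded to C4 and a hydrogen on C4. The chloro member brings `[CH:4]#[C:2]Cl`, the 3-pyridyl member `[CH:4]#[C:2]c1cccnc1`. On the right of each arrow stands one neutral molecule: `CC[C:3]1=[N:5][CH2:7][C:2](Cl)=[CH:4]1` for the chloro member, `CC[C:3]1=[N:5][CH2:7][C:2](c2cccnc2)=[CH:4]1` for the 3-pyridyl member. Each of these holds a five-membered ring with one nitrogen in it. New on the right are two carbon-carbon single bonds, C3-C4 and C7-C2. No bond is gone outright: C4-C2 is drawn triple on the left and double on the right, the carbon-nitrogen triple bond is a double bond on the right, and the formal charges are gone. The one changed group is on C2: a chlorine atom in the chloro member, a pyridine ring bonded through one of its carbons in the 3-pyridyl member. On both sides it sits directly on an atom whose bonds change.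

Structures are not part of the comparison: reactants and products are the gas-phase ones in both media; two reaction energies within 1.0 kcal/mol of each other are too close to call; otherwise the more negative one is named as the lower; one definition serves both members: right-hand side less left-hand side, taken between the separate, relaxed molecules of the two sides; neither the kind of energy nor the level changes: each number is an electronic reaction energy at B3LYP-D3(BJ)/def2-SVP.

Taken in the gas phase, the reaction energy is -101.1 kcal/mol in the chloro member's case and -94.6 kcal/mol in the 3-pyridyl member's, so that the chloro member lies 6.5 kcal/mol lower.

The chloro member's reaction energy in a conductor-like polarizable continuum model of acetonitrile amounts to -100.6 kcal/mol, the 3-pyridyl member's to -94.3 kcal/mol; the chloro member's reaction energy is the lower of the two, by 6.3 kcal/mol.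

On paper, the 3-pyridyl member's reaction forwards and the chloro member's backwards add up to an exchange, whose energy is the 3-pyridyl member's reaction energy less the chloro member's.

The chloro member's reaction energy shifts by +0.5 kcal/mol between the gas phase and the conductor-like model of acetonitrile; the 3-pyridyl member's shifts by +0.3 kcal/mol; with its sign, the difference is +6.5 kcal/mol before and +6.3 kcal/mol after the change, 0.2 kcal/mol apart.

From 305 reactions of this class 330 pairs were formed and counted: signs aside, the median is 1.0 kcal/mol for a reaction energy's shift and 0.3 kcal/mol for a difference's change, and 0.6 kcal/mol bounds the change in eight pairs out of ten; a lower member can be named in the gas phase in 193 pairs: in the conductor-like model of acetonitrile the same member is lower in 177, the other in none, and the call is too close in 16; this pair is one of the pairs counted for the class.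

In the case of one more pair from this class, take the difference as it stands in the gas phase and use that value in the conductor-like model of acetonitrile: eight pairs out of ten stay within 0.6 kcal/mol; the ranking is kept in 177 of 193 ranked pairs; single reaction energies are shifted at least twice as much, 1.0 kcal/mol against 0.3 kcal/mol in the median; the 0.6 kcal/mol reflects how the differences scatter, not how accurate the continuum model is.

Held against that rule, this pair's difference changes by 0.2 kcal/mol, within the rule's 0.6 kcal/mol; the ranking is the same both times: the chloro member lies lower in the gas phase and in the conductor-like model of acetonitrile.

How often such an estimate holds was counted on some computed cases of the class; for further cases it may hold less often.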